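`C[N+:5](=[CH2:2])[N-:1]C(=O)C(F)(F)F.C[C:9](CO)=[CH2:3]`

The question: what does exchanging the ethyl group on C9 of the alkene for a hydroxymethyl group do to the addition of that alkene to the dipole `C=[N+](C)[N-]C(=O)C(F)(F)F`?

The single change is the group on C9: the alkene `[CH2:3]=[C:9](C)CO` carries hydroxymethyl there, the alkene `[CH2:3]=[C:9](C)CC` carries ethyl, and the dipole and the methyl group on C9 stay as they are. Drawn for the hydroxymethyl member, the reaction is `C[N+:5](=[CH2:2])[N-:1]C(=O)C(F)(F)F.C[C:9](CO)=[CH2:3]>>C[N:5]1[CH2:2][CH2:3][C@@:9](C)(CO)[N:1]1C(=O)C(F)(F)F`. Two bonds form, C2-C3 and N1-C9, and a ring closes through N5, C2, C3, C9 and N1. C2-N5 drops to a single bond, and C3-C9 drops to a single bond. The ethyl member forms the same two bonds. The varied group stands directly on C9, an atom that gains a bond, and its own atoms enter neither new bond.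

Three things are open. How high is the barrier in each member? How far has each new bond come at the transition state, and how evenly? What charge sits on the carbons of the forming C2-C3 bond?

Throughout, energies are given in electronic energy at ωB97M-V/def2-TZVP//B3LYP-D3(BJ)/def2-SVP in the gas phase and a barrier is counted from the separated molecules, unless something else is named. In the calculation, from the ethyl member to the hydroxymethyl member the barrier in electronic energy above the separated molecules at ωB97M-V/def2-TZVP//B3LYP-D3(BJ)/def2-SVP in the gas phase goes down by 1.6 kcal/mol, from 9.5 kcal/mol to 7.9 kcal/mol.

Next come the transition states. The charges are IAO charges and the bond orders are of Wiberg's kind, in the IAO basis, at B3LYP-D3(BJ)/def2-SVP. The transition state is early in both members. The change sits on C9, and the bond to ask about is N1-C9, set beside C2-C3. C2-C3 is further along than N1-C9 at the transition state of the ethyl member. How evenly do the two new bonds change in each member? The synchronicity at the transition state of the ethyl member, 0.43, is smaller than that at the transition state of the hydroxymethyl member, 0.68. And how far have they come on average? The mean share of their change in bond order that the two forming bonds have made at the transition state of the hydroxymethyl member, 22%, is smaller than that at the transition state of the ethyl member, 32%.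

Where does the step end? Both members close their rings, giving `CN1CC[C@@](C)(CO)N1C(=O)C(F)(F)F` and `CC[C@]1(C)CCN(C)N1C(=O)C(F)(F)F`. The reaction energy in electronic energy between the separate, relaxed molecules of the two sides at ωB97M-V/def2-TZVP//B3LYP-D3(BJ)/def2-SVP in the gas phase for the hydroxymethyl member, -48.8 kcal/mol, is lower than that for the ethyl member, -46.5 kcal/mol. For a second reading of the two barriers, the barrier in electronic energy above the separated molecules at B3LYP-D3(BJ)/def2-SVP in the gas phase for the hydroxymethyl member, 0.5 kcal/mol, is lower than that for the ethyl member, 2.2 kcal/mol.

Now the charges at the reacting atoms. For the atoms of the bond at the varied group, the two members are about the same in the charge on N1 and the charge on C9, all at the transition state. Turning to C2, the charge on C2 at the transition state of the ethyl member, -0.14 e, is more negative than that at the transition state of the hydroxymethyl member, -0.11 e. At C3, the methylene end of the alkene, the charge on C3 at the transition state of the ethyl member, -0.30 e, is more positive than that at the transition state of the hydroxymethyl member, -0.34 e.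

Does the charge on C3 go along with the barrier here?

In this pair the lower barrier in electronic energy above the separated molecules at ωB97M-V/def2-TZVP//B3LYP-D3(BJ)/def2-SVP in the gas phase goes with the more negative charge on C3 at the transition state.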